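`COC(=O)C[C:3](=[CH2:8])[CH2:7][S:6][C:1]#[N:5]>>COC(=O)C[C:3]([CH2:8][N:5]=[C:1]=[S:6])=[CH2:7]`

`CC(C)(C)O[C:3](=[CH2:8])[CH2:7][S:6][C:1]#[N:5]>>CC(C)(C)O[C:3]([CH2:8][N:5]=[C:1]=[S:6])=[CH2:7]`

Read from left to right, both reactions drawn here are of one class: each is a [3,3]-sigmatropic rearrangement of an allylic cyanate or thiocyanate to an isocyanate or isothiocyanate.

What stays the same in both reactions is the reacting core: the allyl unit C7, C3 and C8, and the thiocyanate unit S6, C1 and N5. Each reactant is an allylic thiocyanate: C3 carries a double bond to the methylene carbon C8 and a single bond to C7, C7 is bonded to S6, and S6 is bonded to C1 of the cyano group, whose nitrogen is N5. In each reaction N5-C8 forms and S6-C7 breaks, and the reacting atoms form a ring of six atoms at the transition state. C3-C8 drops to a single bond, C7-C3 rises to a double bond, C1-S6 rises to a double bond, and N5-C1 drops to a double bond. Each product is an allylic isothiocyanate, with N5 on C8 and with C7 as the methylene end. The one group that is changed sits on C3: the (methoxycarbonyl)methyl member carries there a methylene bearing the ester group, the tert-butoxy member an oxygen bearing a tert-butyl group. C3 is an end of neither N5-C8 nor S6-C7; it is bonded directly to C8 and C7, the carbons at which these bonds form and break.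

The geometries come from B3LYP-D3(BJ)/def2-SVP for both kinds of energy, the harmonic frequencies from the same level; two barriers that lie 1.0 kcal/mol or less apart count as too close to call; a barrier means, for both members, the height above the reactant at its lowest located minimum; all barriers here come from one level, B3LYP-D3(BJ)/def2-SVP, in the gas phase; the zero-point-corrected energy is the electronic energy plus the zero-point energy of the harmonic vibrations.

In electronic energy one finds a barrier of 19.9 kcal/mol for the (methoxycarbonyl)methyl member and of 22.7 kcal/mol for the tert-butoxy member: the two lie 2.8 kcal/mol apart, and the (methoxycarbonyl)methyl member has the lower barrier.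

The barriers in the zero-point-corrected energy are 19.6 kcal/mol for the (methoxycarbonyl)methyl member and 22.0 kcal/mol for the tert-butoxy member; the (methoxycarbonyl)methyl member's is the lower by 2.4 kcal/mol.

Going from electronic energy to the zero-point-corrected energy, the barrier of the (methoxycarbonyl)methyl member moves by -0.3 kcal/mol, that of the tert-butoxy member by -0.7 kcal/mol; taken as the tert-butoxy member's barrier less the (methoxycarbonyl)methyl member's, the gap is +2.8 kcal/mol in electronic energy and +2.4 kcal/mol in the zero-point-corrected energy, a move of 0.4 kcal/mol.

Across 206 counted pairs of 148 reactions in this class, a single barrier moves by a median of 1.1 kcal/mol, the gap of a pair by a median of 0.2 kcal/mol, signs left aside; eight of ten gaps stay within 0.3 kcal/mol; counted over the 141 pairs whose gap is called in electronic energy: the same order in the zero-point-corrected energy in 138, the other order in none, too close to call in 3; this pair is among those counted.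

With a further pair of the class in view, the gap in the zero-point-corrected energy is usually found within 0.3 kcal/mol of the gap in electronic energy; a barrier by itself moves by 1.1 kcal/mol in the median, at least twice as far as a gap (0.2 kcal/mol); these numbers leave aside how near the harmonic treatment comes to the truth.

Here the gap moves by 0.4 kcal/mol, which is beyond the allowance of 0.3 kcal/mol; the pair's order holds: the (methoxycarbonyl)methyl member has the lower barrier in electronic energy and in the zero-point-corrected energy.

How often such an estimate holds was counted on some computed cases of the class; for further cases it may hold less often.

Outside that comparison, on the same geometries, the more reliable ωB97M-V/def2-TZVP gives electronic barriers of 28.7 kcal/mol for the (methoxycarbonyl)methyl member and 30.9 kcal/mol for the tert-butoxy member.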